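In `COC(=O)Oc1ccc(-[n:9]2[n:5][n:6][c:4](C)[n:3]2)cc1` a methyl group stands on the ring carbon C4 and an aryl group on the ring nitrogen N9. That aryl ring carries a methyl carbonate group para to N9, joined to the ring through an oxygen. The reaction as drawn is `COC(=O)Oc1ccc(-[n:9]2[n:5][n:6][c:4](C)[n:3]2)cc1>>COC(=O)Oc1ccc([N-:9][N+:3]#[C:4]C)cc1.[N:5]#[N:6]`. The step drawn here, read from left to right, is a loss of dinitrogen from a 2,5-disubstituted tetrazole to a nitrile imine.

The reactant's tetrazole is a five-membered ring of four nitrogens and one carbon, with the atoms running N9, N5, N6, C4, N3 and back to N9. N3 therefore stands between the two substituted ring atoms. On the other side of the ring, N5 and N6 lie between them, with N5 bonded to N9 and N6 bonded to C4. None of N3, N5 and N6 carries a substituent. Two ring bonds break: N9-N5 and C4-N6. These are the two bonds that tie the pair N5 and N6 to the rest of the ring, and that pair departs as `[N:5]#[N:6]`, with N5-N6 as its triple bond. What remains, `C[C:4]#[N+:3][N-:9]c1ccc(OC(=O)OC)cc1`, is an open chain in which C4-N3 is drawn as a triple bond, N3 bears a formal positive charge and N9 a formal negative charge. N9 keeps its aryl group and C4 its methyl group, and the drawn reaction changes no bond in the methyl carbonate group.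

The geometries come from B3LYP-D3(BJ)/def2-SVP; the barriers, electronic energies in the gas phase, count from the reactant at its lowest located minimum. 39.1 kcal/mol at B3LYP-D3(BJ)/def2-SVP, 46.8 kcal/mol at ωB97M-V/def2-TZVP: this step's barrier moves by +7.7 kcal/mol between the two. For that change the class's median is +7.9 kcal/mol over 125 steps computed alike; eight of ten lie between +6.8 kcal/mol and +9.0 kcal/mol; this step lies inside that span. A next step of this class computed alike: its barrier at B3LYP-D3(BJ)/def2-SVP plus the class's median, give or take 1.1 kcal/mol, is what to expect at ωB97M-V/def2-TZVP: it held in eight of ten or more of these steps. For this step too the sum came within the allowance: 47.0 kcal/mol, 0.2 kcal/mol from its barrier at ωB97M-V/def2-TZVP.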